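`C[C:5](=O)[NH:9][C:3](O)=[O:8]`

Both members carry the same skeleton: a nitrogen, N9, joined to an acetyl carbon C5 on one side and to the carboxyl carbon C3 on the other, with the carbonyl oxygen O8 on C3. The step is `C[C:5](=O)[NH:9][C:3](O)=[O:8]>>[H]/[N:9]=[C:3](\O)[O:8][C:5](C)=O` for the hydrogen member and `C[C:5](=O)[N:9](C)[C:3](O)=[O:8]>>C[C:5](=O)[O:8]/[C:3](O)=[N:9]/C` for the methyl member. As drawn, C5-O8 forms and N9-C5 breaks, and the acetyl group passes from nitrogen to oxygen through a ring of four reacting atoms, O8, C3, N9 and C5. The single change sits on N9, an atom that gives up a bond in the step: a hydrogen in `CC(=O)NC(=O)O`, a methyl group in `CC(=O)N(C)C(=O)O`.

From the structures alone, the forecaster reasoned that two effects would oppose each other. A methyl group on nitrogen was expected to act as a donor toward the acetyl carbonyl, and the bond from nitrogen to the acetyl carbon should then be more reluctant to break. Against this, the forecaster argued that a nitrogen bearing two acyl groups and a methyl group would leave less room for a flat arrangement, so that the reactant should sit higher in energy. A twisted acetyl group would also, in the forecaster's view, be a better partner for the incoming oxygen and lie closer to the four-membered arrangement. The forecaster judged that the second effect would outweigh the first.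

A word on conventions is needed here: unless something else is named, an energy here is an electronic energy at ωB97M-V/def2-TZVP on geometries from B3LYP-D3(BJ)/def2-SVP in the gas phase, and a barrier is counted from the minimum at the reactant end of the path. On the two barriers, the blind forecast that the methyl member would have the lower barrier holds: the barrier in electronic energy above the minimum at the reactant end of the path at ωB97M-V/def2-TZVP//B3LYP-D3(BJ)/def2-SVP in the gas phase for the methyl member, 43.8 kcal/mol, is lower than that for the hydrogen member, 46.0 kcal/mol. The calculation gives the difference directly: the barrier in electronic energy above the minimum at the reactant end of the path at ωB97M-V/def2-TZVP//B3LYP-D3(BJ)/def2-SVP in the gas phase of the methyl member lies 2.2 kcal/mol below that of the hydrogen member.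

The substituent stands on N9. The bond to ask about next is the breaking one, and for what follows bond orders are Wiberg bond orders in the IAO basis, at B3LYP-D3(BJ)/def2-SVP. According to the calculation, the share of its change in bond order that N9-C5 has made at the transition state of the hydrogen member, 65%, and the share of its change in bond order that C5-N9 has made at the transition state of the methyl member, 65%, are about the same. In length, N9-C5 at the transition state of the hydrogen member, 1.95 Å, and C5-N9 at the transition state of the methyl member, 1.96 Å, are about the same. Next comes the forming bond to oxygen, for which the share of its change in bond order that C5-O8 has made at the transition state of the hydrogen member, 46%, and that at the transition state of the methyl member, 48%, are about the same. For its length the calculation finds that C5-O8 at the transition state of the hydrogen member, 1.80 Å, is longer than that bond at the transition state of the methyl member, 1.76 Å. As to position along the path, the transition state is central in both members. At the end of the step, the reaction energy in electronic energy between the minima at the two ends of the path at ωB97M-V/def2-TZVP//B3LYP-D3(BJ)/def2-SVP in the gas phase for the hydrogen member, 27.3 kcal/mol, and that for the methyl member, 27.3 kcal/mol, are about the same.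

On the size of the gap: the blind forecast of 2.0 kcal/mol for the gap by which the methyl member would lie below the other, both barriers taken in electronic energy above the minimum at the reactant end of the path at ωB97M-V/def2-TZVP//B3LYP-D3(BJ)/def2-SVP in the gas phase, came out 0.2 kcal/mol too small, which counts as a hit.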